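`OC[c:8]1[n:1][n:10][cH:7][n:5][n:9]1.[CH:6]#[CH:11]`

Start with the six-membered ring. C8 carries the hydroxymethyl group, C7 carries a hydrogen, and each of these two carbons sits between two ring nitrogens. Now look at the partner: an alkyne with one hydrogen on each of C6 and C11. Here is the whole step: `OC[c:8]1[n:1][n:10][cH:7][n:5][n:9]1.[CH:6]#[CH:11]>>OC[C@:8]12[N:1]=[N:10][C@H:7]([N:5]=[N:9]1)[CH:11]=[CH:6]2`. As drawn, from left to right, this step is a Diels-Alder reaction of an azine with an alkyne. What changes in the drawing? Two bonds form, C8-C6 and C7-C11, while C6-C11 drops from a triple to a double bond, and N1-N10 and N9-N5 rise to double bonds.

What would you guess from these structures alone? The forecaster reasoned that the nitrogen-rich ring would draw electron density out of the alkyne. It expected no special acceleration from the alkyne, and it judged the alkyne's filled orbital to be held rather tightly. The forecaster argued that the hydroxymethyl group on C8 would raise the ring's empty orbital slightly and nudge the barrier upward. For the whole step the forecaster reasoned that two new carbon-carbon sigma bonds would outweigh the lost delocalization of the ring. It expected the adduct to lie below the separated molecules, but it thought the bicyclic cage would cut into that gain.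

So how high is the barrier? Before you answer, fix the convention: unless something else is named, an energy here is an electronic energy at ωB97M-V/def2-TZVP on geometries from B3LYP-D3(BJ)/def2-SVP in the gas phase and a barrier is counted from the separated molecules. For this saddle point the calculation arrives at a 14.9 kcal/mol barrier at ωB97M-V/def2-TZVP//B3LYP-D3(BJ)/def2-SVP in the gas phase, in electronic energy, above the separated molecules. The blind forecast of 23.0 kcal/mol for the barrier in electronic energy above the separated molecules at ωB97M-V/def2-TZVP//B3LYP-D3(BJ)/def2-SVP in the gas phase came out 8.1 kcal/mol too high.

But where do you start counting? The two partners also form a complex, and that gives you a second zero. From there you get a 19.5 kcal/mol barrier at ωB97M-V/def2-TZVP//B3LYP-D3(BJ)/def2-SVP in the gas phase, in electronic energy, above the complex of the two partners. How far apart do the two zeros lie? Counted from the complex of the two partners the barrier in electronic energy at B3LYP-D3(BJ)/def2-SVP in the gas phase is 7.2 kcal/mol higher than counted from the separated molecules. One caution: in a basis of this size each partner borrows the other's basis functions once the two are close, which lowers the complex and the transition state by a few kcal/mol against the separated molecules (basis-set superposition).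

Now hold the structures fixed and change the method. The barrier in electronic energy above the separated molecules in the gas phase, always with the saddle point and the minima on both sides as optimised at B3LYP-D3(BJ)/def2-SVP, comes to 10.7 kcal/mol at B3LYP-D3(BJ)/def2-SVP, 14.1 kcal/mol at B3LYP-D3(BJ)/def2-TZVP, 10.2 kcal/mol at PBE0-D3(BJ)/def2-TZVP, 15.9 kcal/mol at ωB97X-D/6-311+G(d,p) and 14.9 kcal/mol at ωB97M-V/def2-TZVP. What does each shift come to? Set against B3LYP-D3(BJ)/def2-SVP, B3LYP-D3(BJ)/def2-TZVP//B3LYP-D3(BJ)/def2-SVP raises the barrier, counted from the separated molecules, by 3.4 kcal/mol; both barriers are in electronic energy in the gas phase. In the same comparison, set against B3LYP-D3(BJ)/def2-SVP, ωB97X-D/6-311+G(d,p)//B3LYP-D3(BJ)/def2-SVP raises the barrier, counted from the separated molecules, by 5.2 kcal/mol; both barriers are in electronic energy in the gas phase. In the third case, set against B3LYP-D3(BJ)/def2-SVP, PBE0-D3(BJ)/def2-TZVP//B3LYP-D3(BJ)/def2-SVP moves the barrier, counted from the separated molecules, by 0.5 kcal/mol: the two values count as about the same; both barriers are in electronic energy in the gas phase.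

And where does the step lead? The path ends with a -37.6 kcal/mol reaction energy at ωB97M-V/def2-TZVP//B3LYP-D3(BJ)/def2-SVP in the gas phase, in electronic energy, between the minima at the two ends of the path. The calculation also gives a -35.8 kcal/mol reaction energy at B3LYP-D3(BJ)/def2-SVP in the gas phase, in electronic energy, between the minima at the two ends of the path. It further yields a -42.3 kcal/mol reaction energy at ωB97M-V/def2-TZVP//B3LYP-D3(BJ)/def2-SVP in the gas phase, in electronic energy, between the separate, relaxed molecules of the two sides. The blind forecast of -27.0 kcal/mol for the reaction energy in electronic energy between the separate, relaxed molecules of the two sides at ωB97M-V/def2-TZVP//B3LYP-D3(BJ)/def2-SVP in the gas phase came out 15.3 kcal/mol too high.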